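In `C[Si](C)(C)Cc1cc[c:3]([N:9]=[N+:2]=[N-:8])[n:4]c1` the azide group is attached through N9 to C3 of a pyridine ring. N2, formally positive, is bonded to N9 and to the terminal N8, formally negative. The ring nitrogen N4 is bonded directly to C3, so the atoms N4, C3, N9, N2 and N8 form an open chain with N4 and N8 at its ends. The only other substituent is a trimethylsilylmethyl group, attached through its methylene carbon to the ring carbon opposite C3. The step as drawn is `C[Si](C)(C)Cc1cc[c:3]([N:9]=[N+:2]=[N-:8])[n:4]c1>>C[Si](C)(C)Cc1cc[c:3]2[n:9][n:2][n:8][n:4]2c1`. The step drawn here, read from left to right, is an azide-tetrazole ring closure. N4-N8 forms in this step. No atom is gained or lost, and the two sides are isomers. The product `C[Si](C)(C)Cc1ccc2nnnn2c1` is a fused bicycle in which a five-membered ring shares an edge with the six-membered ring, and the trimethylsilylmethyl group keeps its position.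

The saddle point and the minima on both sides were optimised at B3LYP-D3(BJ)/def2-SVP in gas phase. The levels PBE0-D3(BJ)/def2-TZVP and ωB97X-D/def2-SVP are single points on those geometries. Two questions are open. How high is the barrier at each level, and how far does the number differ from level to level? Unless something else is named, an energy here is an electronic energy at B3LYP-D3(BJ)/def2-SVP in the gas phase, and a barrier is counted from the reactant at its lowest located minimum. At this saddle point, going from B3LYP-D3(BJ)/def2-SVP to PBE0-D3(BJ)/def2-TZVP//B3LYP-D3(BJ)/def2-SVP, in electronic energy in the gas phase, moves the barrier, counted from the reactant at its lowest located minimum, by 0.6 kcal/mol, which counts as about the same. Next in the sequence of levels, going from B3LYP-D3(BJ)/def2-SVP to ωB97X-D/def2-SVP//B3LYP-D3(BJ)/def2-SVP, in electronic energy in the gas phase, raises the barrier, counted from the reactant at its lowest located minimum, by 1.4 kcal/mol.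

The heights themselves come in the same sequence. Closing N8 onto N4 requires a barrier in electronic energy above the reactant at its lowest located minimum at B3LYP-D3(BJ)/def2-SVP in the gas phase that comes to 20.5 kcal/mol. A second value for the climb to the saddle point is a barrier in electronic energy above the reactant at its lowest located minimum at PBE0-D3(BJ)/def2-TZVP//B3LYP-D3(BJ)/def2-SVP in the gas phase that comes to 19.8 kcal/mol. A third is a barrier in electronic energy above the reactant at its lowest located minimum at ωB97X-D/def2-SVP//B3LYP-D3(BJ)/def2-SVP in the gas phase that comes to 21.8 kcal/mol.

What separates the open azide from the fused bicycle? The calculation assigns the step a reaction energy in electronic energy between the separate, relaxed molecules of the two sides at B3LYP-D3(BJ)/def2-SVP in the gas phase that comes to 0.7 kcal/mol. The second value for the two sides is a reaction energy in electronic energy between the separate, relaxed molecules of the two sides at PBE0-D3(BJ)/def2-TZVP//B3LYP-D3(BJ)/def2-SVP in the gas phase that comes to -5.0 kcal/mol. The third value is a reaction energy in electronic energy between the separate, relaxed molecules of the two sides at ωB97X-D/def2-SVP//B3LYP-D3(BJ)/def2-SVP in the gas phase that comes to -3.5 kcal/mol.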